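Notes to self on this cycloaddition. Start from the drawn structures. The diene `[CH2:7]=[CH:2][C:1](=[CH2:5])OC` has a methoxy group on C1; C1 is double-bonded to the methylene C5 and singly bonded to C2, which carries the vinyl end C7. The partner `[CH2:9]=[C:8](Cl)C(=O)OC` has a chlorine and a methyl ester group on C8, and C9 is a plain methylene end. In the product `COC(=O)[C@@:8]1(Cl)[CH2:7][CH:2]=[C:1](OC)[CH2:5][CH2:9]1` a six-membered ring has closed. C7-C8 forms and C5-C9 forms. C2-C1 rises to a double bond. C7-C2 drops to a single bond, C1-C5 drops to a single bond, and C8-C9 drops to a single bond. The transition state is endo, with the diene s-cis.

What would one say with no numbers at hand? The forecaster reasoned that the methoxy group pushes electron density toward the diene termini and that chlorine and ester pull density out of the other partner. It thought the two partners were electronically complementary, so the barrier should sit on the easy side for this class of reaction. The forecaster argued that trading two pi bonds for two single bonds should pay off strongly. It expected the quaternary centre at C8 and the lost conjugation of the enol ether with the vinyl group to take back a part of that.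

Convention before any energy: barriers are counted from the separated molecules; unless something else is named they are given in electronic energy, in the gas phase, at ωB97M-V/def2-TZVP//B3LYP-D3(BJ)/def2-SVP. For the saddle point the calculation gives a barrier of 15.7 kcal/mol in electronic energy above the separated molecules at ωB97M-V/def2-TZVP//B3LYP-D3(BJ)/def2-SVP in the gas phase. On the height of the climb, the blind forecast of 16.0 kcal/mol for the barrier in electronic energy above the separated molecules at ωB97M-V/def2-TZVP//B3LYP-D3(BJ)/def2-SVP in the gas phase was 0.3 kcal/mol too high, which counts as a hit. The product side comes out as a reaction energy of -50.1 kcal/mol in electronic energy between the separate, relaxed molecules of the two sides at ωB97M-V/def2-TZVP//B3LYP-D3(BJ)/def2-SVP in the gas phase. The blind forecast of -38.0 kcal/mol for the reaction energy in electronic energy between the separate, relaxed molecules of the two sides at ωB97M-V/def2-TZVP//B3LYP-D3(BJ)/def2-SVP in the gas phase was 12.1 kcal/mol too high.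

Now the same saddle point in other kinds of energy. With vibrations at their lowest level included I get a barrier of 17.3 kcal/mol in electronic energy with zero-point energy above the separated molecules at ωB97M-V/def2-TZVP//B3LYP-D3(BJ)/def2-SVP in the gas phase. The thermal step leads to a barrier of 16.7 kcal/mol in enthalpy above the separated molecules at ωB97M-V/def2-TZVP//B3LYP-D3(BJ)/def2-SVP in the gas phase. Next in line stands a barrier of 31.0 kcal/mol in free energy (harmonic, 1 atm) above the separated molecules at ωB97M-V/def2-TZVP//B3LYP-D3(BJ)/def2-SVP in the gas phase. Treating the soft modes differently yields a barrier of 31.4 kcal/mol in free energy (low modes after Grimme, 1 atm) above the separated molecules at ωB97M-V/def2-TZVP//B3LYP-D3(BJ)/def2-SVP in the gas phase. The standard state of a free energy for dissolved species is a fixed concentration of one mole per litre for each species, where the gas convention fixes a pressure. In that state the number to quote is a barrier of 29.5 kcal/mol in free energy (low modes after Grimme, 1 M) above the separated molecules at ωB97M-V/def2-TZVP//B3LYP-D3(BJ)/def2-SVP in the gas phase.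

Other levels, same geometries: on the geometries optimised at B3LYP-D3(BJ)/def2-SVP, the saddle point's and those of the minima on both sides, the barrier in electronic energy above the separated molecules in the gas phase comes to 6.8 kcal/mol at B3LYP-D3(BJ)/def2-SVP, 17.2 kcal/mol at B3LYP/6-31G(d), 14.0 kcal/mol at ωB97X-D/6-311+G(d,p), 11.6 kcal/mol at ωB97X-D/def2-SVP and 15.7 kcal/mol at ωB97M-V/def2-TZVP. Against the geometry's own level, in electronic energy in the gas phase, the change from B3LYP-D3(BJ)/def2-SVP to B3LYP/6-31G(d)//B3LYP-D3(BJ)/def2-SVP raises the barrier, counted from the separated molecules, by 10.4 kcal/mol. Solvent models come at the end of my list: going from the gas phase to the SMD (solvation model based on density) continuum model of acetonitrile at B3LYP-D3(BJ)/def2-SVP, in electronic energy, moves the barrier, counted from the separated molecules, by 0.1 kcal/mol, which counts as about the same, and going from the gas phase to the SMD (solvation model based on density) continuum model of toluene at B3LYP-D3(BJ)/def2-SVP, in electronic energy, moves the barrier, counted from the separated molecules, by 0.1 kcal/mol, which counts as about the same.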